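Two bonds have to break in `CO[C:3]1=[CH:6][C@@H:5]2[O:10][C:1](=O)[C@H:9]1[C:8](C)=[C:7]2C=O>>CO[c:3]1[cH:6][cH:5][c:7](C=O)[c:8](C)[cH:9]1.O=[C:1]=[O:10]`, C9-C1 and C5-O10, and none has to be made. The starting material is a six-membered carbon ring with a two-atom ester link between opposite ring positions. That link runs from C5 through O10 to C1, which carries the carbonyl oxygen, and on to C9. Both bonds that break belong to this link, one at each end of it. C5 and C9 each carry one hydrogen. The ring has two double bonds, C3-C6 and C8-C7. C3 is a neighbour of C9 and bears a methoxy group, while C6 is a neighbour of C5 and bears a hydrogen. C8 is the other neighbour of C9 and bears a methyl group, and C7 is the other neighbour of C5 and bears a formyl group. C1 leaves with O10 and its carbonyl oxygen as carbon dioxide, in which O10-C1 rises to a double bond. What stays behind is a benzene ring, with a lone hydrogen on each of C5 and C9 and no ester link.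

As drawn, this reaction is a retro-Diels-Alder loss of carbon dioxide from the bicyclic adduct of a 2-pyrone and an alkyne; a card (a summary in numbers, counted over reactions of one class) of that class is counted over 47 such reactions that we have computed ourselves; without exception they start from the adduct of 2-pyrone, or a 2-pyrone with one group at position 3, 4, 5 or 6, and a disubstituted alkyne; each holds 11 to 15 non-hydrogen atoms in all. A barrier counts from the minimum at the reactant end of the path; all energies are electronic, at ωB97M-V/def2-TZVP//B3LYP-D3(BJ)/def2-SVP in the gas phase. The card's barriers: median 19.2 kcal/mol; eight in ten from 16.9 kcal/mol to 21.3 kcal/mol. The card checks itself: one member is left out and estimated by the median of the rest, and so each in turn; the mean miss is 1.9 kcal/mol, and 68% of the members are met within two kcal/mol. For this reaction, left out of the count, the card says 19.3 kcal/mol. Calculated, this reaction's barrier is 16.7 kcal/mol. Of the card's barriers eight in ten fill a range, and this one lies under its lower end. The estimate is 2.6 kcal/mol too high; this miss is larger than the card's mean error, 1.9 kcal/mol. At the saddle point, C9-C1 measures 1.67 Å to 1.81 Å in eight of ten of the card's reactions, 1.74 Å by the card's estimate and 1.72 Å in the calculation; C5-O10 measures 1.88 Å to 1.96 Å in eight of ten of the card's reactions, 1.93 Å by the card's estimate and 1.94 Å in the calculation.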